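Which bonds change in this step, and between which atoms: `O=[S@@:6](c1ccncc1)[O:4][CH2:3][CH:9]=[CH2:5]>>O=[S@:6](c1ccncc1)([CH2:5][CH:9]=[CH2:3])=[O:4]`?

Begin with what sits at the atoms that react. In the reactant, S6 carries three groups: a doubly bonded oxygen, a pyridine ring joined through the ring carbon opposite the nitrogen, and O4. O4 links sulfur to the methylene carbon C3. C3 is bonded to C9, the one carbon of the chain with a single hydrogen, and C9 is doubly bonded to C5, a terminal methylene carbon.

As drawn, from left to right, this step is a [2,3] rearrangement of an allyl sulfinate to an allyl sulfone.

C3-O4 breaks, and C5-S6 forms, which joins the terminal carbon of the chain to sulfur. C5-C9 drops to a single bond, and C9-C3 rises to a double bond. O4-S6 rises to a double bond, which gives the sulfur of the product two doubly bonded oxygens, the pyridine ring and C5. In the product, C3 is the terminal methylene carbon of the chain. At the saddle point, the reacting atoms S6, O4, C3, C9 and C5 form a ring of five atoms.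

Nothing was optimised in a solvent model: the gas-phase geometries are kept, and the energy in such a model is computed on them as they are; every barrier is taken from the reactant at its lowest located minimum; the level is B3LYP-D3(BJ)/def2-SVP throughout, and the kind of energy is electronic.

In a conductor-like polarizable continuum model of acetonitrile this step's barrier is 32.9 kcal/mol; in the SMD (solvation model based on density) continuum model of acetonitrile it is 33.4 kcal/mol: a change of +0.5 kcal/mol.

In the class as counted, 96 steps, this change of model moves the barrier by +0.5 kcal/mol in the median; +0.3 kcal/mol to +0.9 kcal/mol covers eight of ten steps; this step belongs to those counted and lies within that span.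

Should a further step of the class come up, its barrier in the conductor-like model of acetonitrile plus 0.5 kcal/mol stands for the one in the SMD model of acetonitrile; the margin on that is 0.4 kcal/mol, the span's greatest distance from the median; the margin tells how well the one model's barrier can stand in for the other's, nothing on either model's accuracy; with 0.4 kcal/mol of margin on 0.5 kcal/mol, eight cases of ten share the sign of the shift, while its size runs from +0.3 kcal/mol to +0.9 kcal/mol.

Put to this step, the rule gives 32.9 kcal/mol plus 0.5 kcal/mol, or 33.4 kcal/mol: to the tenth the barrier computed in the SMD model of acetonitrile; had nothing been added, 0.5 kcal/mol would lie between the two.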